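Notes on this ring, starting from the drawing: `C[C:3]1(C)[N:9]=[N:7][C:4](SC(F)(F)F)(SC(F)(F)F)[O:5]1`. C3 bears two methyl groups and is bonded to O5 and N9. C4 bears two trifluoromethylthio groups and is bonded to O5 and N7. N7 and N9 are joined by a double bond. The molecule holds one five-membered ring.

The step as drawn: `C[C:3]1(C)[N:9]=[N:7][C:4](SC(F)(F)F)(SC(F)(F)F)[O:5]1>>C[C-:3](C)[O+:5]=[C:4](SC(F)(F)F)SC(F)(F)F.[N:9]#[N:7]`. The step drawn here, read from left to right, is a loss of dinitrogen from a 2,5-dihydro-1,3,4-oxadiazole to a short-lived carbonyl ylide. Two bonds break, C4-N7 and N9-C3. N7-N9 is drawn double on the left and triple on the right, so the two nitrogen atoms leave as dinitrogen; C4-O5 goes from single to double. On the right O5 carries the formal plus charge and C3 the formal minus.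

The forecaster reasoned that sulfur and oxygen lone pairs could donate into an emptying orbital at C4. It reasoned that C4 should tolerate positive character well. It thought that C3 would become a carbanion end with only weak stabilisation from the oxygen. The forecaster concluded that C4-N7 would stretch well ahead of N9-C3. The forecaster pictured a path in two stages with one saddle; it expected N9-C3 to release only in the second phase. It argued that strongly exothermic loss of dinitrogen should keep the transition state from being late. It reasoned that the stretching needed at C4-N7 for sulfur and oxygen donation should keep it from being very early. The forecaster judged the transition state central. The two sulfur atoms on C4 should lower the barrier a little relative to a plain dialkyl case, in the forecaster's view.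

On to the path itself. The level is B3LYP-D3(BJ)/def2-SVP in the gas phase and the energies are given in electronic energy, unless something else is named; a barrier is counted from the minimum at the reactant end of the path. By bond order is meant the Wiberg bond order in the IAO basis.

Where does the transition state lie? The transition state lies at 42% of the stretch of the path in which the bonds change. The blind forecast that the transition state would be central holds: judged by how far the bond changes have come at the transition state, 56% on average (under 40% early, over 60% late), the transition state is central; the per cent of the stretch says where it lies on the way, which is another measure.

Look at C4-N7 and N9-C3: 42% into the stretch of the path in which the bonds change, the electronic energy at B3LYP-D3(BJ)/def2-SVP in the gas phase stands at 20.7 kcal/mol above the minimum at the reactant end of the path; C4-N7 is 2.15 Å long (bond order 0.38), N9-C3 is 1.90 Å long (0.46).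

How high is the climb? Computed energies offer a barrier in electronic energy above the minimum at the reactant end of the path at ωB97M-V/def2-TZVP//B3LYP-D3(BJ)/def2-SVP in the gas phase that comes to 27.1 kcal/mol, and beside it stands a barrier in electronic energy above the minimum at the reactant end of the path at B3LYP-D3(BJ)/def2-SVP in the gas phase that comes to 20.7 kcal/mol. On the height, the blind forecast of 27.0 kcal/mol for the barrier in electronic energy above the minimum at the reactant end of the path at B3LYP-D3(BJ)/def2-SVP in the gas phase came out 6.3 kcal/mol too high.

When does each of C4-N7 and N9-C3 reach the midpoint of its change? C4-N7 is half changed at 35% of the stretch of the path in which the bonds change, and N9-C3 is half changed at 41% of that stretch. As for the sequence, the blind forecast that C4-N7 would change before N9-C3 along the path has the numbers leaning in its favour: they put C4-N7 ahead, though not by enough on every measure for a firm call. The forecast that the path would run in two stages does not hold: along the path the bonds change in one stage.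

Back to C4-N7 and N9-C3: 74% into the stretch of the path in which the bonds change, the electronic energy at B3LYP-D3(BJ)/def2-SVP in the gas phase stands at 14.7 kcal/mol above the minimum at the reactant end of the path; C4-N7 is 2.49 Å long (bond order 0.12), N9-C3 is 2.37 Å long (0.12).

The point at 74% of that stretch is not the path's end: its energy stands 7.7 kcal/mol above the minimum at the product end of the path. The calculation gives a reaction energy in electronic energy between the minima at the two ends of the path at B3LYP-D3(BJ)/def2-SVP in the gas phase that comes to 7.0 kcal/mol. The forecaster's guess that the loss of dinitrogen would be strongly exothermic does not hold at this level: between these minima the step is uphill.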